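Start where nothing has happened yet: two separate molecules, `C/[N+:8]([CH2-:9])=[CH:1]/C#N` and `Br[C:2]#[CH:7]`. The first is a three-atom unit, C9, N8 and C1, written with a negative charge on the methylene carbon C9 and a positive charge on N8. N8 also bears a methyl group, and C1 carries a hydrogen and a cyano group. The second molecule is an alkyne, with bromine on C2 and a hydrogen on C7.

The product is `C[N:8]1[CH2:9][C:2](Br)=[CH:7][C@H:1]1C#N`, a five-membered ring. To get there, C1-C7 forms and C9-C2 forms. C7-C2 drops to a double bond inside the new ring, with the bromine still on C2, and N8-C1 drops to a single bond. The formal charges on C9 and N8 are gone in the product, where N8 is a plain amine nitrogen.

That leaves the questions a bench chemist asks of any ring closure. How high is the climb? Where on the path does the top lie? Do the two new carbon-carbon bonds close as a pair, or does one of them run on its own? Is there any stop on the way?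

Two conventions are needed for what comes next. On bonding, by bond order is meant the Wiberg bond order in the IAO basis. On energies, unless something else is named, an energy here is an electronic energy at B3LYP-D3(BJ)/def2-SVP in the gas phase, and a barrier is counted from the complex of the two partners.

Look at the two gaps between the partners at the reactant end of the path: at 3% of the stretch of the path in which the bonds change the electronic energy at B3LYP-D3(BJ)/def2-SVP in the gas phase is 3.6 kcal/mol above the complex of the two partners, with C1-C7 at 2.83 Å (bond order 0.06), C9-C2 at 2.75 Å (0.06).

Next to look for is the top of the hill. In the calculation, the transition state lies at 25% of the stretch of the path in which the bonds change. Judged by how far the bond changes have come, the transition state is early. The climb comes out as a 6.3 kcal/mol barrier in electronic energy above the complex of the two partners at B3LYP-D3(BJ)/def2-SVP in the gas phase. A second energy on the same geometries gives a 7.6 kcal/mol barrier in electronic energy above the complex of the two partners at ωB97M-V/def2-TZVP//B3LYP-D3(BJ)/def2-SVP in the gas phase.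

Now the question of the pair. The optimised saddle point settles it for that place on the path: at the transition state, C9-C2 and C1-C7 are about equally far along.

Beyond the top, each new bond has its own midpoint, and these can be read one by one. For the bond at the methylene end, C9-C2 reaches half of its change at 43% of the stretch of the path in which the bonds change. For the bond at the carbon with the cyano group, C1-C7 reaches half of its change at 55% of that stretch.

Is there a resting place anywhere between the partners and the ring? As computed, the path has a single stage.

What remains is the product end. The things to watch there are the same two carbon-carbon distances, now ring bonds, and the energy relative to the starting complex: at 99% of the stretch of the path in which the bonds change the electronic energy at B3LYP-D3(BJ)/def2-SVP in the gas phase is 59.4 kcal/mol below the complex of the two partners, with C1-C7 at 1.66 Å (bond order 0.90), C9-C2 at 1.53 Å (0.99).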